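At the reactant end of the path every bond is still as drawn on the left of this scheme: `FC(F)[C:4]#[N+:3][CH2-:1].c1coc([C:8]#[N:6])n1>>FC(F)[C:4]1=[N:3][CH2:1][N:6]=[C:8]1c1ncco1`. As drawn, from left to right, this step is a 1,3-dipolar cycloaddition of a nitrile ylide to a cyano group.

In the nitrile ylide, C1 is a methylene end with a formal negative charge; it is bonded to N3, which bears a formal positive charge, and N3 is triple-bonded to C4, the carbon that holds the difluoromethyl group. The other molecule is a five-membered ring with one oxygen and one nitrogen, and a cyano group sits on the ring carbon between these two atoms. C8 is the carbon of that cyano group and N6 its nitrogen. Two bonds must form, C4-C8 and C1-N6. The product as drawn contains a new five-membered ring. That ring runs through C4, N3, C1, N6 and C8. C8-N6 and N3-C4 are each a triple bond on the left of the scheme and a double bond on the right. C4 keeps the difluoromethyl group, and C8 keeps the ring that held the cyano group.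

Three matters are open at this stage: how high the climb is, where on the path the transition state lies, and how far the forming bonds have come there. Following the path from this end takes energies and bond orders. What follows is electronic energy at B3LYP-D3(BJ)/def2-SVP in the gas phase, with each barrier counted from the complex of the two partners, wherever nothing else is named. By bond order is meant the Wiberg bond order in the IAO basis, by charge the IAO charge.

Attention goes to the two atom pairs that must join, C4 with C8 and C1 with N6. 3% of the way along the stretch of the path in which the bonds change, the electronic energy at B3LYP-D3(BJ)/def2-SVP in the gas phase lies 6.5 kcal/mol above the complex of the two partners; C4-C8 measures 2.59 Å (bond order 0.08), C1-N6 measures 3.01 Å (0.04).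

Where does the transition state lie? 39% of the stretch of the path in which the bonds change lies before the transition state. How far have the forming bonds come there? Early or late is judged here by the bond orders: on average the two forming bonds have come 21% of their way at the transition state (early under 40%, late over 60%), which makes it early; the place on the way, in per cent of the stretch, is a second measure. How high is the barrier? The climb to the transition state comes to a 9.0 kcal/mol barrier at B3LYP-D3(BJ)/def2-SVP in the gas phase, in electronic energy, above the complex of the two partners. Beside it stands a 10.3 kcal/mol barrier at ωB97M-V/def2-TZVP//B3LYP-D3(BJ)/def2-SVP in the gas phase, in electronic energy, above the complex of the two partners. The path has a single stage.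

Attention returns to C4-C8 and C1-N6 on the product side of the transition state. 74% of the way along the stretch of the path in which the bonds change, the electronic energy at B3LYP-D3(BJ)/def2-SVP in the gas phase lies 11.3 kcal/mol below the complex of the two partners; C4-C8 measures 1.76 Å (bond order 0.79), C1-N6 measures 2.02 Å (0.66). At 74% of that stretch the path is not yet at its end: the energy there lies 47.6 kcal/mol above the minimum at the product end of the path. For the step the calculation gives a -58.9 kcal/mol reaction energy at B3LYP-D3(BJ)/def2-SVP in the gas phase, in electronic energy, between the minima at the two ends of the path.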